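`C/[N:9]=[N+:6](\C)[N-:7]C(=O)C(F)(F)F.O=[N+]([O-])[CH:5]=[CH2:2]>>C[N:9]1[N:6](C)[N:7](C(=O)C(F)(F)F)[C@@H:5]([N+](=O)[O-])[CH2:2]1`

`COC(=O)[N-:7]/[N+:6](C)=[N:9]/C.O=[N+]([O-])[CH:5]=[CH2:2]>>COC(=O)[N:7]1[N:6](C)[N:9](C)[CH2:2][C@@H:5]1[N+](=O)[O-]`

The two reactions shown share their class: either one, taken from left to right as drawn, is a 1,3-dipolar cycloaddition of an azimine to an alkene.

The single change between the two structures is the group on N7: a trifluoroacetyl group in the trifluoroacetyl member, a methoxycarbonyl group in the methoxycarbonyl member. In both members the left-hand side holds two separate molecules. One is the azimine, a chain of three nitrogens, N9, N6 and N7, with a methyl group on N9, a methyl group on N6, a positive charge on N6 and a negative charge on N7; N9 and N6 are joined by a double bond. The other is the alkene, whose C5 carries the nitro group and whose C2 is a methylene end. The right-hand side holds one molecule, a five-membered ring of N9, N6, N7, C5 and C2. The ring has two bonds that the left-hand side lacks: N9-C2 forms and N7-C5 forms. N9-N6 drops to a single bond, and C2-C5 drops to a single bond. The charges on N6 and N7 are gone. The changed group stands directly on N7, an atom whose bonds change: on the left-hand side at the end of the chain, on the right-hand side on a ring atom next to C5 and N6. The part of the group that differs is further off: the trifluoromethyl group or the methoxy group, on the carbonyl carbon attached to N7.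

The four numbers rest on the structures optimised in the gas phase; either member's reaction energy is a difference between the separate, relaxed molecules of the two sides: right-hand side less left-hand side; lower means further towards the negative; at 1.0 kcal/mol or less apart, two reaction energies are too close to call; the level B3LYP-D3(BJ)/def2-SVP and electronic energy are common to the four reaction energies.

In the gas phase, -44.4 kcal/mol is computed as the reaction energy of the trifluoroacetyl member, -50.3 kcal/mol as that of the methoxycarbonyl member: the methoxycarbonyl member is lower in reaction energy by 5.9 kcal/mol.

Taken in a conductor-like polarizable continuum model of toluene, the reaction energy is -40.1 kcal/mol in the trifluoroacetyl member's case and -47.0 kcal/mol in the methoxycarbonyl member's: a difference of 6.9 kcal/mol, and the methoxycarbonyl member lies lower.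

Subtracting the trifluoroacetyl member's reaction energy from the methoxycarbonyl member's gives the energy of a formal exchange: the methoxycarbonyl member's reaction forwards, the trifluoroacetyl member's backwards.

From the gas phase to the conductor-like model of toluene, +4.3 kcal/mol is the shift of the trifluoroacetyl member's reaction energy and +3.3 kcal/mol that of the methoxycarbonyl member's: the difference goes from -5.9 kcal/mol to -6.9 kcal/mol, a change of 1.0 kcal/mol.

For this class the count runs over 289 pairs, which draw on 214 reactions: signs aside, the median is 3.3 kcal/mol for a reaction energy's shift and 0.5 kcal/mol for a difference's change, and 0.9 kcal/mol bounds the change in eight pairs out of ten; 224 pairs can be ranked in the gas phase, and in the conductor-like model of toluene the ranking is unchanged in 207, reversed in none and lost, as too close, in 17; this pair is part of that count.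

In the case of one more pair from this class, the difference in the conductor-like model of toluene can be put equal to the one in the gas phase, a rule that is off by 0.9 kcal/mol or less eight times out of ten; of the 224 ranked pairs the ranking survives in 207; the 0.5 kcal/mol of a difference compares with 3.3 kcal/mol for a reaction energy on its own: at least double; the counts compare one setting with the other and give no verdict on the continuum model.

This pair's own difference changes by 1.0 kcal/mol between the two settings, outside the rule's 0.9 kcal/mol; in the gas phase as in the conductor-like model of toluene, the lower reaction energy belongs to the methoxycarbonyl member.

How often such an estimate holds was counted on some computed cases of the class; for further cases it may hold less often.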